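Which groups sit at the reacting atoms? In `FC(F)(F)c1ccc([C:4](/[CH:6]=[CH:7]\[CH3:8])=[O:1])cc1>>FC(F)(F)c1ccc(/[C:4](=[CH:6]/[CH:7]=[CH2:8])[OH:1])cc1` the carbonyl carbon C4 bears O1, a phenyl ring with a trifluoromethyl group in the para position, and the alkene carbon C6. C6 and C7 each bear one hydrogen and are joined by a double bond, and C7 also bears the methyl carbon C8, whose three hydrogens include H8. The reactant is a ketone with an aryl group on one side of the carbonyl and a three-carbon alkene chain on the other.

The step drawn here, read from left to right, is a [1,5] sigmatropic shift of hydrogen from a methyl group, cis to the carbonyl group, to the oxygen of an enone or enal, giving a dienol.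

Where do the two ends of the shift lie? Across the double bond between C6 and C7, the drawing places C8 cis to C4. The chain C8, C7, C6, C4, O1 holds five heavy atoms, with C8 and O1 at its ends.

Which bonds are made and broken? The C8-H8 bond breaks and the H8-O1 bond forms, in the same step.

What becomes of the bonds between those ends? C4-O1 drops to a single bond and C7-C6 drops to a single bond, while C6-C4 rises to a double bond and C8-C7 rises to a double bond.

What is new in the product? It is a dienol: O1 now bears the former H8 as a hydroxyl group, and C8 is a methylene end with two hydrogens. On the new double bond between C4 and C6, the drawing places C7 cis to O1.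

Geometries from B3LYP-D3(BJ)/def2-SVP; on them electronic energies in the gas phase, barriers from the reactant at its lowest located minimum.

This step's barrier is 29.2 kcal/mol at M06-2X/def2-TZVP and 30.1 kcal/mol at ωB97M-V/def2-TZVP: it moves by +0.9 kcal/mol.

In its class 225 steps are computed alike, median move +0.5 kcal/mol; eight of ten moves range from +0.2 kcal/mol to +0.8 kcal/mol: this step lies over the upper end of that span.

For a next step computed alike, put the ωB97M-V/def2-TZVP barrier at the M06-2X/def2-TZVP barrier plus the class's median, allowance 0.3 kcal/mol: in the class itself that held for eight of ten or more of the steps.

Left as they are, this step's two barriers are 0.9 kcal/mol apart; after the median is added the sum, 29.7 kcal/mol, stands 0.4 kcal/mol away, outside the allowance.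

This step belongs to the 225 steps counted.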